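`CC[C:2]#[N+:9][CH2-:3].C/[CH:1]=[CH:6]\C(F)(F)F>>CC[C:2]1=[N:9][CH2:3][C@H:1](C)[C@@H:6]1C(F)(F)F`

`CC[C:2]#[N+:9][CH2-:3].C/[CH:1]=[CH:6]\OC(F)(F)F>>CC[C:2]1=[N:9][CH2:3][C@H:1](C)[C@@H:6]1OC(F)(F)F`

Read from left to right, both reactions drawn here are of one class: each is a 1,3-dipolar cycloaddition of a nitrile ylide to an alkene.

Same in both: the nitrile ylide. Its chain runs from C2, which carries an ethyl group, through N9 to the methylene end C3. As drawn, C2 and N9 share a triple bond, N9 has the formal plus charge and C3 the formal minus. The alkene partner is also built the same way around its double bond: C1 carries a methyl group and is double-bonded to C6.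

In the trifluoromethyl member and the trifluoromethoxy member alike, two bonds form: C2-C6 and C3-C1. Nothing breaks outright as drawn. C6-C1 drops to a single bond. The ylide's triple bond ends up as a carbon-nitrogen double bond, and the formal charges are gone.

The one change is the group on C6. The trifluoromethyl member has a trifluoromethyl group there, attached through its carbon; the trifluoromethoxy member has a trifluoromethoxy group, attached through its oxygen. C6 gains a bond, so the group stands directly on a reacting atom.

Each product is a five-membered ring of C2, N9, C3, C1 and C6, with the ethyl group on C2, the methyl group on C1 and the changed group on C6.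

At 1.0 kcal/mol or less a gap counts as too close to call; electronic energy and the gas phase hold for every barrier here; a barrier means, for both members, the height above the separated molecules; the geometries come from B3LYP-D3(BJ)/def2-SVP for both levels.

At M06-2X/def2-TZVP the calculation gives 2.0 kcal/mol for the trifluoromethyl member and 8.0 kcal/mol for the trifluoromethoxy member: the trifluoromethyl member has the lower one, by 6.0 kcal/mol.

At ωB97M-V/def2-TZVP one finds a barrier of 2.0 kcal/mol for the trifluoromethyl member and of 7.6 kcal/mol for the trifluoromethoxy member: the two lie 5.6 kcal/mol apart, and the trifluoromethyl member has the lower barrier.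

Set against M06-2X/def2-TZVP, ωB97M-V/def2-TZVP moves the trifluoromethyl member's barrier by 0.0 kcal/mol and the trifluoromethoxy member's by -0.4 kcal/mol; the gap, the trifluoromethoxy member's barrier less the trifluoromethyl member's, goes from +6.0 kcal/mol to +5.6 kcal/mol: a move of 0.4 kcal/mol.

Among 72 counted pairs that 93 reactions of the class form, barriers move by 0.3 kcal/mol in the median, gaps by 0.2 kcal/mol, each taken without its sign; in eight of ten pairs the gap moves by 0.4 kcal/mol at most; among the 62 pairs with a called gap at M06-2X/def2-TZVP the order is the same at ωB97M-V/def2-TZVP for 59, the other way round for none and too close to call for 3; the count holds this pair too.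

Turning to a further pair of the class, the estimate of the gap at ωB97M-V/def2-TZVP is the gap at M06-2X/def2-TZVP, to within 0.4 kcal/mol in eight cases of ten; against a gap's 0.2 kcal/mol, a barrier's own median move is 0.3 kcal/mol: more, but not twice as much; none of these numbers says how accurate either level is.

Worked on this pair: a move of 0.4 kcal/mol, within the 0.4 kcal/mol that eight of ten keep; the trifluoromethyl member has the lower barrier at M06-2X/def2-TZVP and at ωB97M-V/def2-TZVP alike: the order holds.

How often such an estimate holds was counted on some computed cases of the class; for further cases it may hold less often.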